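Two bonds have to be made in `F[C:6]([CH:8]=[CH2:5])=[CH2:3].c1coc([CH:1]=[S:4])n1>>F[C:6]1=[CH:8][CH2:5][S:4][C@@H:1](c2ncco2)[CH2:3]1`: C3-C1 and C5-S4. In the same step C1-S4 drops to a single bond, as do C3-C6 and C8-C5, while C6-C8 rises to a double bond. The fluorine stands on C6, an inner carbon of the diene `C=CC(=C)F`, and the five-membered ring stands on C1 of `S=Cc1ncco1`.

A careful sceptic asks at once whether that drawing is the only one possible. Swap the two ends of C1-S4 and the new bonds are C5-C1 and C3-S4, as in `F[C:6]([CH:8]=[CH2:5])=[CH2:3].c1coc([CH:1]=[S:4])n1>>F[C:6]1=[CH:8][CH2:5][C@@H:1](c2ncco2)[S:4][CH2:3]1`. Each of these two ways of joining the molecules goes by two names. The exo sulfur opposite inner substituent path and the endo sulfur opposite inner substituent path both put the sulfur on C5, and they end in `F[C:6]1=[CH:8][CH2:5][S:4][C@@H:1](c2ncco2)[CH2:3]1` and `F[C:6]1=[CH:8][CH2:5][S:4][C@H:1](c2ncco2)[CH2:3]1`. The exo sulfur near inner substituent path and the endo sulfur near inner substituent path both put the sulfur on C3, and they end in `F[C:6]1=[CH:8][CH2:5][C@@H:1](c2ncco2)[S:4][CH2:3]1` and `F[C:6]1=[CH:8][CH2:5][C@H:1](c2ncco2)[S:4][CH2:3]1`. In each of these pairs the products are mirror images, but the hand drawn is arbitrary, since each path gives both enantiomers. Each product holds a new ring of six atoms: C1, C3, C5, C6, C8 and S4.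

Two of the quantities needed here want a definition straight away: the charges are IAO charges and the bond orders are of Wiberg's kind, in the IAO basis, at B3LYP-D3(BJ)/def2-SVP. What has to be known, then? How far has each new bond come at each transition state? How high is each barrier? Does the place of the sulfur, or the exo or endo name, show in either answer?

At all four transition states the reacting atoms form a ring of six atoms, and the bonds are what has to be inspected. Start with the sulfur on C5 and the exo name. C3-C1 has made 28% of its change in bond order at the transition state of the exo sulfur opposite inner substituent path, and C5-S4 has made 45% of its change in bond order. Keep the exo name and put the sulfur on C3. C5-C1 has made 25% of its change in bond order at the transition state of the exo sulfur near inner substituent path, and C3-S4 has made 48% of its change in bond order. Now take the endo name with the sulfur on C3. C5-C1 has made 31% of its change in bond order at the transition state of the endo sulfur near inner substituent path, and C3-S4 has made 38% of its change in bond order. That leaves the endo name with the sulfur on C5. C3-C1 has made 33% of its change in bond order at the transition state of the endo sulfur opposite inner substituent path, and C5-S4 has made 33% of its change in bond order.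

Barriers and reaction energies need a stated convention. What follows is electronic energy at ωB97M-V/def2-TZVP on geometries from B3LYP-D3(BJ)/def2-SVP in the gas phase, with each barrier counted from the separated molecules, wherever nothing else is named. Begin with the two paths that share C3-C1 and C5-S4. The barrier in electronic energy above the separated molecules at ωB97M-V/def2-TZVP//B3LYP-D3(BJ)/def2-SVP in the gas phase of the exo sulfur opposite inner substituent path and that of the endo sulfur opposite inner substituent path lie 0.3 kcal/mol apart, which counts as about the same. Does that gap pick out one of the pair? The endo sulfur opposite inner substituent path and the exo sulfur opposite inner substituent path lie too close to name a winner. Setting all four side by side, the calculation has them in rising order of the barrier in electronic energy above the separated molecules at ωB97M-V/def2-TZVP//B3LYP-D3(BJ)/def2-SVP in the gas phase: the endo sulfur opposite inner substituent path, 8.0 kcal/mol, and the exo sulfur opposite inner substituent path, 8.3 kcal/mol, and the exo sulfur near inner substituent path, 8.7 kcal/mol, and the endo sulfur near inner substituent path, 8.9 kcal/mol, about the same. The calculation also shows a range of 0.9 kcal/mol between the lowest and the highest value of the barrier in electronic energy above the separated molecules at ωB97M-V/def2-TZVP//B3LYP-D3(BJ)/def2-SVP in the gas phase in the series. And the products, counted against the starting molecules? In rising order of the reaction energy in electronic energy between the separate, relaxed molecules of the two sides at ωB97M-V/def2-TZVP//B3LYP-D3(BJ)/def2-SVP in the gas phase: the endo sulfur opposite inner substituent path, -43.7 kcal/mol, and the exo sulfur opposite inner substituent path, -43.7 kcal/mol, and the endo sulfur near inner substituent path, -42.7 kcal/mol, and the exo sulfur near inner substituent path, -42.7 kcal/mol, about the same.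

What, then, tells the transition states apart? Where along the path do they stand? The transition state is early in all four paths. Does each path build its two new bonds evenly? For the exo pair, at the transition state of the exo sulfur opposite inner substituent path, C5-S4 is further along than C3-C1, and at the transition state of the exo sulfur near inner substituent path, C5-C1 is less advanced than C3-S4. On the endo side, at the transition state of the endo sulfur opposite inner substituent path, C3-C1 and C5-S4 are about equally far along. What does the sulfur carry at these saddle points? In rising order of the charge on S4 at the transition state: the endo sulfur opposite inner substituent path, -0.06 e; the endo sulfur near inner substituent path, -0.02 e; the exo sulfur opposite inner substituent path, 0.04 e; the exo sulfur near inner substituent path, 0.07 e. And the carbon that bears the five-membered ring? The calculation has -0.28 e on C1 at the transition state of the exo sulfur opposite inner substituent path and -0.31 e on C1 at the transition state of the exo sulfur near inner substituent path. The same carbon shows -0.26 e on C1 at the transition state of the endo sulfur near inner substituent path and -0.24 e on C1 at the transition state of the endo sulfur opposite inner substituent path.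

A sceptic also asks for the barriers from the method that made the geometries. For the two opposite paths these are a 2.8 kcal/mol barrier in electronic energy above the separated molecules at B3LYP-D3(BJ)/def2-SVP in the gas phase on the endo sulfur opposite inner substituent path and a 3.3 kcal/mol barrier in electronic energy above the separated molecules at B3LYP-D3(BJ)/def2-SVP in the gas phase on the exo sulfur opposite inner substituent path. The two near paths come to a 3.7 kcal/mol barrier in electronic energy above the separated molecules at B3LYP-D3(BJ)/def2-SVP in the gas phase on the exo sulfur near inner substituent path and a 4.1 kcal/mol barrier in electronic energy above the separated molecules at B3LYP-D3(BJ)/def2-SVP in the gas phase on the endo sulfur near inner substituent path.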